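The bonds to make and break can be read off `FC(F)[CH2:9][C:8][Cl:3]>>FC(F)/[CH:9]=[CH:8]/[Cl:3]`: H9-C8 forms and H9-C9 breaks. As drawn, from left to right, this step is a 1,2-shift of hydrogen in a singlet carbene. In the reactant C8 has just two neighbours, C9 and Cl3. C9 holds H9, a second hydrogen and the carbon of the difluoromethyl group. C9-C8 rises to a double bond in the product as drawn, and C8 bears both the former H9 and Cl3 there.

What a chemist wants to know from this drawing is plain enough. Where does H9 stand when it sits between the two carbons? How far have the bonds changed by then? Which way does charge shift on the two carbons? Is there a stop on the way, or does H9 cross in one go? How high is the climb, and where does the step end?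

Start with the distances. The reactant has an H9-C9 distance of 1.11 Å at the reactant end of the path. The optimised transition state has H9-C8 at 1.32 Å and H9-C9 at 1.31 Å at the transition state. In the product, the calculation has an H9-C8 distance of 1.09 Å at the product end of the path.

By bond order is meant the Wiberg bond order in the IAO basis, by charge the IAO charge, at B3LYP-D3(BJ)/def2-SVP. H9-C8 has covered 46% of the way to its product bond order at the transition state, and H9-C9 has covered 49% of the way to its product bond order. Between the carbons, the optimised structure shows a bond order of 1.48 for C9-C8. The two forming and breaking bonds have made 48% of their change in bond order on average, and the saddle point is central.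

On the charges, the calculation places a charge of -0.29 e on C9 at the reactant end of the path and a charge of -0.15 e on C9 at the transition state. The other carbon carries a charge of -0.15 e on C8 at the reactant end of the path and a charge of -0.26 e on C8 at the transition state.

The saddle point has a single imaginary frequency of 1220i cm-1. The path runs in one stage.

Now the height of the climb. Unless something else is named, an energy here is an electronic energy at ωB97M-V/def2-TZVP on geometries from B3LYP-D3(BJ)/def2-SVP in the gas phase, and a barrier is counted from the minimum at the reactant end of the path. In the calculation, the barrier in electronic energy above the minimum at the reactant end of the path in the gas phase, always with the saddle point and the minima on both sides as optimised at B3LYP-D3(BJ)/def2-SVP, comes to 13.7 kcal/mol at B3LYP-D3(BJ)/def2-SVP, 15.3 kcal/mol at B3LYP-D3(BJ)/6-31G(d), 13.9 kcal/mol at M06-2X/6-31G(d), 12.7 kcal/mol at M06-2X/def2-TZVP and 13.3 kcal/mol at ωB97M-V/def2-TZVP.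

Is the height any different once a surrounding medium enters the calculation? Going from the gas phase to the SMD (solvation model based on density) continuum model of acetonitrile at B3LYP-D3(BJ)/def2-SVP, in electronic energy, lowers the barrier, counted from the reactant at its lowest located minimum, by 1.6 kcal/mol. Going from the gas phase to a conductor-like polarizable continuum model of acetonitrile at B3LYP-D3(BJ)/def2-SVP, in electronic energy, moves the barrier, counted from the reactant at its lowest located minimum, by 0.8 kcal/mol, which counts as about the same.

As for where the step ends, the calculation arrives at a reaction energy in electronic energy between the minima at the two ends of the path at ωB97M-V/def2-TZVP//B3LYP-D3(BJ)/def2-SVP in the gas phase that comes to -56.7 kcal/mol.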